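In `C[C:1](=[S:2])[O:5][c:3]1cccc(-c2ccncc2)c1>>C[C:1]([S:2][c:3]1cccc(-c2ccncc2)c1)=[O:5]`, the bond C3-S2 forms and the bond C3-O5 breaks. The step drawn here, read from left to right, is a 1,3 shift of an aryl group from oxygen to sulfur in O-aryl thiono compounds. Ring carbon C3 exchanges O5 for S2 as its partner outside the ring. C1 keeps its methyl group and stays bonded to both O5 and S2, yet the drawn double bond changes place in the same step: O5-C1 rises to a double bond and C1-S2 drops to a single bond. The benzene ring that holds C3 also bears a pyridine ring, attached two ring positions away from C3, and that second ring holds none of the labelled atoms.

The structures leave several questions open. How high does the saddle point stand between the two ends of this step? From which starting point is that height counted? How does the number move when the same geometries are taken to other levels? And where does the step end?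

Here the level is ωB97M-V/def2-TZVP//B3LYP-D3(BJ)/def2-SVP in the gas phase, energies are told in electronic energy and a barrier is measured from the reactant at its lowest located minimum, save where something else is named. The step meets a barrier that comes to 43.5 kcal/mol in electronic energy above the reactant at its lowest located minimum at ωB97M-V/def2-TZVP//B3LYP-D3(BJ)/def2-SVP in the gas phase. The path also has a starting point of its own, the minimum that it reaches at its reactant end. Counted from there, the same saddle point has a barrier that comes to 43.6 kcal/mol in electronic energy above the minimum at the reactant end of the path at ωB97M-V/def2-TZVP//B3LYP-D3(BJ)/def2-SVP in the gas phase.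

The next thing to vary is the level of theory, with the geometries held in place. The barrier in electronic energy above the reactant at its lowest located minimum in the gas phase, always with the saddle point and the minima on both sides as optimised at B3LYP-D3(BJ)/def2-SVP, comes to 41.8 kcal/mol at B3LYP-D3(BJ)/def2-SVP, 47.4 kcal/mol at M06-2X/6-31G(d), 45.9 kcal/mol at ωB97X-D/def2-SVP and 43.5 kcal/mol at ωB97M-V/def2-TZVP. Two of these entries can be set against the level that supplied the geometries. From B3LYP-D3(BJ)/def2-SVP to M06-2X/6-31G(d)//B3LYP-D3(BJ)/def2-SVP the barrier, counted from the reactant at its lowest located minimum, rises by 5.6 kcal/mol; both barriers are in electronic energy in the gas phase. From B3LYP-D3(BJ)/def2-SVP to ωB97X-D/def2-SVP//B3LYP-D3(BJ)/def2-SVP the barrier, counted from the reactant at its lowest located minimum, rises by 4.1 kcal/mol; both barriers are in electronic energy in the gas phase.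

The step ends with a reaction energy of -12.4 kcal/mol in electronic energy between the minima at the two ends of the path at ωB97M-V/def2-TZVP//B3LYP-D3(BJ)/def2-SVP in the gas phase. The calculation also returns a reaction energy of -11.6 kcal/mol in electronic energy between the minima at the two ends of the path at B3LYP-D3(BJ)/def2-SVP in the gas phase.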